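In `COC(=O)[C:8]1=[C:5](c2cccc(F)c2)[C@@H:9]2O[C@H:3]1[CH:6]=[CH:2]2>>COC(=O)[c:8]1[c:5](-c2cccc(F)c2)[cH:9]o[cH:3]1.[CH:2]#[CH:6]` an ester group stands on C8 and a meta-fluorophenyl group on C5, and these two carbons are joined by a double bond. C8 is bonded to the bridgehead C3 and C5 to the bridgehead C9, and each bridgehead carries one hydrogen and the bridging oxygen. As drawn, from left to right, this step is a retro-Diels-Alder loss of an alkyne from a 7-oxanorbornadiene to a furan. The reactant is a bicycle of seven ring atoms. Three bridges link C3 and C9: the oxygen atom, the substituted pair C5-C8, and the pair C6-C2, whose carbons each bear one hydrogen and share a double bond of their own. C2 is bonded to C9, and C6 is bonded to C3. Two bonds break, C9-C2 and C3-C6, and these are the two links between the unsubstituted bridge and the bridgeheads. C6-C2 rises to a triple bond, and the released two-carbon fragment is acetylene, `C#C`, with one hydrogen on each carbon. C9-C5 and C8-C3 each rise to a double bond, while C5-C8 drops to a single bond. The new molecule is the furan `COC(=O)[c:8]1[cH:3]o[cH:9][c:5]1-c1cccc(F)c1`: its five-membered ring holds the oxygen, and C3 and C9 each now bear one hydrogen as their only substituent. In this class one molecule passes through the saddle point; level, geometries and harmonic frequencies: B3LYP-D3(BJ)/def2-SVP, gas phase; both barriers count from the reactant at its lowest located minimum. Vibrations keep half a quantum each even at absolute zero: the zero-point energy; its change on the way to the saddle point goes into the barrier. The electronic barrier of this step, 40.1 kcal/mol, becomes 36.5 kcal/mol with zero-point energy: the correction amounts to -3.6 kcal/mol. Counted over 222 of the class's steps, the correction has a median of -2.9 kcal/mol; the middle four fifths reach from -3.4 kcal/mol to -2.3 kcal/mol; the step told here lies under that range. An estimate for a further step of the class: its electronic barrier with 2.9 kcal/mol taken off, give or take 0.6 kcal/mol; at least four counted steps in five bear that out. The rule's answer for this step is 37.2 kcal/mol, the calculated barrier 36.5 kcal/mol; they part by 0.7 kcal/mol: outside the margin.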